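The frontier orbital energies of the two molecules in `CCOC(=O)C[C:9]#[CH:4].C1CO[BH:2]O1>>CCOC(=O)C[C:9](=[CH2:4])[B:2]1OCCO1` are the place to begin: partner A is `[CH:4]#[C:9]CC(=O)OCC`, which bears C4 and C9, and partner B is `[BH:2]1OCCO1`, which bears H2 and B2. The calculation places the HOMO of partner A at -7.3 eV at B3LYP-D3(BJ)/def2-SVP and the LUMO of partner A at 0.1 eV at B3LYP-D3(BJ)/def2-SVP. For the second molecule it has the HOMO of partner B at -7.8 eV at B3LYP-D3(BJ)/def2-SVP and the LUMO of partner B at 0.8 eV at B3LYP-D3(BJ)/def2-SVP. Which occupied orbital lies closer to the empty orbital of the other molecule? The gap from the HOMO of partner A to the LUMO of partner B at B3LYP-D3(BJ)/def2-SVP, 8.1 eV, is larger than the gap from the HOMO of partner B to the LUMO of partner A at B3LYP-D3(BJ)/def2-SVP, 7.8 eV.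

The step drawn here, read from left to right, is a hydroboration of an alkyne by a free monomeric borane, boron and hydrogen adding to one side over four centres. The drawn structures state what has to happen. Two bonds form, C9-B2 and C4-H2, and one breaks, B2-H2, while C9-C4 is drawn triple on the left and double on the right. C4 is the terminal alkyne carbon and carries its own hydrogen. C9 is the inner alkyne carbon and carries a methylene group attached to the ethyl ester. B2 sits in a five-membered ring, bonded to two oxygen atoms and to H2. Boron ends on C9, and H2 ends on C4, which becomes the terminal carbon of the new double bond. Do the three bonds change at one pace? How far has each come at the saddle point, and where between reactant and product does that point lie?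

The optimised saddle point has C9-B2 at 1.75 Å and C4-H2 at 1.65 Å and B2-H2 at 1.28 Å at the transition state. The path ends with C9-B2 measuring 1.56 Å at the product end of the path and C4-H2 measuring 1.09 Å, and it begins with B2-H2 measuring 1.20 Å at the reactant end of the path. By bond order is meant the Wiberg bond order in the IAO basis, by charge the IAO charge, at B3LYP-D3(BJ)/def2-SVP. On this measure, C9-B2 has made 55% of its change in bond order at the transition state, and C4-H2 has made 21% of its change in bond order. B2-H2 has made 34% of its change in bond order. Over all three, the three forming and breaking bonds have made 37% of their change in bond order on average. Of the two new bonds, at the transition state, C4-H2 is less advanced than C9-B2. The link between the alkyne carbons shows C9-C4 with a bond order of 2.18 at the transition state. In the calculation, this is an early transition state, and the path has a single stage.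

Which partner gives electrons on the way to this point? Partner A has given up 0.19 e of charge at the transition state, and partner B has taken up 0.19 e of charge at the transition state.

How high is the climb, and where does the step end? What follows is electronic energy at ωB97M-V/def2-TZVP on geometries from B3LYP-D3(BJ)/def2-SVP in the gas phase, with each barrier counted from the complex of the two partners, wherever nothing else is named. The computed step costs a 39.0 kcal/mol barrier at ωB97M-V/def2-TZVP//B3LYP-D3(BJ)/def2-SVP in the gas phase, in electronic energy, above the complex of the two partners. It closes with a reaction energy of -44.8 kcal/mol at ωB97M-V/def2-TZVP//B3LYP-D3(BJ)/def2-SVP in the gas phase, in electronic energy, between the minima at the two ends of the path.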